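`C[CH:7]([OH:2])[O:5][C:3](=O)[CH:9](O)O>>O[CH2:9]O.C[CH:7]=[O:2].O=[C:3]=[O:5]` is the first reaction, and `C[O:6][C:8](C)(C)[C@H:11](O)[C:4]#N>>C[C:8](C)=[CH:11]O.C[O:6][C:4]#N` is the second reaction. Of the hydroxyethyl ester that comes apart into three small molecules and the methoxy cyanohydrin that comes apart into two, which has the higher barrier, and does that order stay put from electronic energy through to free energy?

I read a new substrate the way I read any bottle label, by walking along the chain and naming what hangs on it. The first reaction starts from an ester. Its alcohol side ends in C7, a carbon that bears a methyl group, one hydrogen, the hydroxyl oxygen O2 and the ester oxygen O5. O2 carries H2, the one hydrogen that moves. From O5 the chain runs on to C3, the carbonyl carbon of the ester, which has its own doubly bonded oxygen. C3 is joined on its other side to C9, and C9 bears one hydrogen and two hydroxyl groups. The acid part of the ester is dihydroxyacetic acid, and the whole molecule counts four carbons and five oxygens: nine heavy atoms, three hydroxyl groups, an open chain, no charge.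

On the right of the arrow stand three molecules. Acetaldehyde contains C7 and O2, with the methyl group still in place. Carbon dioxide contains C3, O5 and the old carbonyl oxygen. Methanediol contains C9 with both of its hydroxyl groups, its original hydrogen and now the former H2 as well. Read bond by bond, C9-H2 forms, O2-H2 breaks, C7-O5 breaks and C9-C3 breaks: one new bond against three lost. C7-O2 rises to a double bond, and C3-O5 rises to a double bond. What stands at the end that was missing at the start is an aldehyde carbonyl on C7, a second carbon-oxygen double bond on C3, and a second hydrogen on C9. At the saddle point the reacting atoms form a ring of six atoms, and the chain of the drawing names them: H2 on O2, O2 on C7, C7 on O5, O5 on C3, C3 on C9, and C9 back to H2.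

The second reaction starts from a cyanohydrin. C11 bears one hydrogen, a hydroxyl group and the cyano group, whose carbon is C4, and C11 is drawn with a defined configuration. Next to it stands C8, a carbon with no hydrogen of its own: it bears two methyl groups, C11 and the oxygen O6. O6 carries a methyl group: the group on C8 is a methoxy group. The count is six carbons, two oxygens and one nitrogen: again nine heavy atoms, here with one hydroxyl group, an open chain and no charge.

On the right of this arrow stand two molecules. One is an enol: C8 with both its methyl groups, joined to C11, which still bears its hydrogen and its hydroxyl group. The other is methyl cyanate: O6 with its methyl group, now joined to C4, and C4 still has its triple bond to nitrogen. Bond by bond, O6-C4 forms, C11-C4 breaks and C8-O6 breaks: one new bond against two lost. C8-C11 rises to a double bond. What stands at the end that was missing at the start is that carbon-carbon double bond and a link between the cyano carbon and oxygen, and the defined centre at C11 is gone. At the saddle point the reacting atoms form a ring of four atoms: O6, C8, C11 and C4. Every hydrogen in this drawing stays on the atom that carried it.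

The two share a few plain features. Each is one neutral open-chain molecule of nine heavy atoms that comes apart. Each breaks one carbon-oxygen bond and one carbon-carbon bond along its chain. The differences read just as plainly. The first reaction ends in three pieces and the second in two. The first carries an ester and a pair of hydroxyl groups on one carbon, the second a cyano group and an ether oxygen. Something shifts across each ring: a hydrogen in the first reaction, from oxygen to carbon, and a cyano group in the second, from carbon to oxygen. Laid side by side, one or more of the bonds that form or break in the first reaction end at a hydrogen atom, in the second reaction none does; both start from one molecule and end as more than one; the two are paired because their electronic barriers lie within 5.0 kcal/mol, their heavy atoms within three, they share no molecule and are not of one class.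

All barriers here stand at ωB97M-V/def2-TZVP on geometries from B3LYP-D3(BJ)/def2-SVP in the gas phase; each barrier is counted from the minimum at the reactant end of the path. A frequency calculation at B3LYP-D3(BJ)/def2-SVP gives the zero-point and thermal terms; the temperature is 298.15 K.

For the first reaction, in kcal/mol: 69.6 in electronic energy, 63.5 with zero-point energy, 63.9 as an enthalpy, 63.2 as a free energy (harmonic, 1 atm), 63.1 as a free energy (low modes after Grimme, 1 M).

From electronic energy to free energy, the second reaction's barrier in kcal/mol reads 66.2 (electronic energy), 63.9 (zero-point energy added), 63.8 (enthalpy), 64.0 (free energy, harmonic, 1 atm), 64.0 (free energy, low modes after Grimme, 1 M).

On the left of each arrow stands a single molecule. A move of the standard state from 1 atm to 1 M changes neither free-energy barrier: one species goes in and one saddle point comes out in each reaction. The low modes' treatment after Grimme moves the first reaction's barrier by about 0.0 and the second's by about 0.0 kcal/mol in the last step, apart from the standard state.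

In electronic energy the first reaction's barrier is the higher by 3.4 kcal/mol; in free energy (low modes after Grimme, 1 M) the two lie within 1.0 kcal/mol of each other: the gap has closed to within that mark. Zero-point energy changes the first reaction's barrier less the second's by -3.8, the step to enthalpy by +0.5, the step to free energy by -0.9 and the last step by -0.1 kcal/mol: -4.3 kcal/mol in all, from +3.4 kcal/mol in electronic energy to -0.9 kcal/mol in free energy (low modes after Grimme, 1 M); a plus raises the first reaction's barrier against the second's. No other step moves the gap as far as zero-point energy does; that step leads in 81 of every 100 pairs of this kind (a hydrogen at the changing bonds in one reaction alone; both from one molecule to more than one) drawn as this one is, computed alike, in which one step leads at all. Adding zero-point energy moves the first reaction's barrier by -6.1 and the second reaction's by -2.3 kcal/mol: the first reaction's step is the lower by 3.8 kcal/mol.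

O2-H2 is the hydroxyl bond on C7, the carbon that also bears the methyl group and the ester oxygen O5. In the calculation, above 2,500 cm-1 the first reaction has eight modes in the reactant and seven at the saddle point, the second eleven and eleven; in both the first count equals the number of bonds to hydrogen atoms; in the first reaction one bond to hydrogen breaks, O2-H2, and one such mode is missing at the saddle point; in the second reaction none breaks and none is missing. Every hydrogen in both drawings sits on carbon or oxygen, and for the stretches of those bonds and for everything else, the first reaction's zero-point step has -5.8 from the modes above 2,500 cm-1 and -0.3 kcal/mol from all other modes together, the second's -0.5 and -1.8 kcal/mol: the part of the modes above 2,500 cm-1 is the lower in the first reaction, by 5.3 kcal/mol. Of our pair, the reaction that moves a hydrogen from oxygen to carbon is the ester, and as in 82 of 100 pairs of this kind, the reaction with a hydrogen among the atoms whose bonds form or break has the lower zero-point step; this share is counted over all pairs of the kind, and asks only which zero-point step is the lower. The modes above 2,500 cm-1 are the stretches of the bonds to hydrogen; in the first reaction the hydrogen whose bond breaks has no such stretch at the saddle point, and that stretch's zero-point energy comes off the barrier; all other modes together take back 1.5 kcal/mol of the 5.3 kcal/mol that the modes above 2,500 cm-1 put between the two zero-point steps.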